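In `[C-:4]#[O+:1].C/C=[C:6](\O)[NH:8]C>>C/C=[C:6](\O)[C:4](=[O:1])[NH:8]C`, C4-C6 forms, N8-C4 forms and N8-C6 breaks. Sorted by what happens to the bonds, this step stands with steps that start from two molecules, from a public data set, recomputed at one level, in which likewise a carbon-carbon bond forms, a carbon-nitrogen bond forms, a carbon-nitrogen bond breaks and a carbon-oxygen triple bond becomes a double bond. In the steps of one class the same bonds change and the same ones share an atom; the members have at most 10 non-hydrogen atoms.

The two starting molecules are carbon monoxide, `[C-:4]#[O+:1]`, and a three-carbon chain with a nitrogen substituent, `C/C=[C:6](\O)[NH:8]C`. In carbon monoxide, C4 carries the formal negative charge and O1 the formal positive charge, and C4-O1 is drawn as a triple bond. C4 has O1 as its sole neighbour. In the second molecule, C6 is an alkene carbon: its double bond runs to a carbon that bears a methyl group, and its two further substituents are a hydroxyl group and N8. N8 bears one hydrogen and a methyl group, and its bond to C6 is the single bond that breaks. Both new bonds of the step meet at C4, the carbon of carbon monoxide. In the product, `C/C=[C:6](\O)[C:4](=[O:1])[NH:8]C`, C4 stands between C6 and N8 and carries O1 by a double bond, which makes it the carbonyl carbon of an amide group with the formal charges gone. C6 now bears C4 where it bore N8, and N8 bears C4 where it bore C6. At the saddle point, three of the four labelled atoms form a ring, and the other labelled atom lies outside it.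

Measured from the separated molecules, the two barriers share one level, B3LYP-D3(BJ)/def2-SVP, which also gave geometries and harmonic frequencies; each gas counts as ideal, 1 atm, 298.15 K; in this class two molecules meet at the saddle point. The Gibbs free energy of activation is the electronic barrier plus the changes in zero-point energy and thermal enthalpy, plus the entropy term, which is minus the temperature times the change in entropy. In free energy the barrier of this step reads 75.3 kcal/mol, in electronic energy 64.3 kcal/mol: they differ by the correction, +11.0 kcal/mol. By itself the entropy term is +11.9 kcal/mol: two molecules that moved freely are one unit at the saddle point, and that motion is now vibration. Over 66 counted steps of the class: a median correction of +10.5 kcal/mol, +9.5 kcal/mol to +11.4 kcal/mol for four in five; this step's correction lies inside that range. With 10.5 kcal/mol added, the electronic barrier met the barrier in free energy within 1.0 kcal/mol in at least four of five counted steps; the same serves for a further step of the class. Applied here the rule yields 74.8 kcal/mol, the calculation 75.3 kcal/mol; that leaves 0.5 kcal/mol, which is inside the margin.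

How often such an estimate holds was counted on some computed cases of the class; for further cases it may hold less often.

B3LYP-D3(BJ)/def2-SVP puts this step's electronic barrier too low: on the same geometries ωB97M-V/def2-TZVP gives 77.1 kcal/mol.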